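What happens in `[C-:2]#[O+:6].CC(N)C[CH2:7]C>>CC(N)C[CH:7](C)[CH:2]=[O:6]`, where partner A is `[C-:2]#[O+:6]`, which bears C2 and O6, and partner B is `C[CH2:7]CC(C)N`, which bears C7 and H7?

The forecaster thought of a direct insertion of partner A into the C7-H7 bond. It pictured the carbon end of partner A much like a singlet carbene, with a lone pair and an empty orbital. It reasoned that this end would approach C7 and H7 at once. In one three-center motion H7 would migrate onto C2 while C7 and C2 would bond, and the triple bond would relax to the double bond of an aldehyde.

What can be read off the drawing? C7 is a methylene carbon of the chain in partner B. It is bonded to a methyl group and to a second methylene group, and it carries H7 and one further hydrogen. The amino group stands on the next carbon beyond that second methylene group. Two bonds form, C2-H7 and C7-C2, and one breaks, C7-H7. C2-O6 is drawn as a triple bond in partner A and as a double bond in the product, where C2 is an aldehyde carbon attached to C7.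

What would such a motion cost? The forecaster reasoned that partner A would be less reactive than a true carbene. It argued that the lone pair would be held tightly and that the triple bond would have to be partly broken to make room for two new bonds. The forecaster thought that the C7-H7 bond would be a little weaker than a primary one. It judged the step to be roughly thermoneutral, so the barrier should be essentially the intrinsic cost of the rearrangement. The forecaster expected that cost to be on the order of the barrier for the reverse loss of partner A from the aldehyde.

Where would the saddle point sit? The forecaster reasoned that a thermoneutral and highly concerted step should have a central transition state. It expected C7-H7 to be appreciably stretched but unbroken and C2-H7 to be substantially formed. H7 should sit roughly midway between the two carbons, slightly closer to C2.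

What kind of saddle point does the calculation find? It is a structure with a single imaginary frequency of 1625i cm-1. Of the stretching of the three forming and breaking bonds in the imaginary mode, C7-H7 makes up 95%. Along the path the bonds change in one stage.

Where does H7 stand in that structure? Partner B brings C7-H7 at 1.10 Å at the reactant end of the path. Next comes C7-H7 at 1.75 Å at the transition state. The forecast of 1.45 Å for C7-H7 was 0.30 Å too short.

The other carbon is C2, the atom that receives H7. The computed path has C2-H7 at 1.12 Å at the product end of the path, and next to it stands C2-H7 at 1.09 Å at the transition state. The forecast of 1.30 Å for C2-H7 was 0.21 Å too long.

What of the carbon-carbon contact? The optimised structure shows C7-C2 at 2.16 Å, and the path closes with C7-C2 at 1.52 Å at the product end of the path.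

Charges are IAO charges and bond orders are Wiberg bond orders in the IAO basis, at B3LYP-D3(BJ)/def2-SVP. How far has each bond come? On that scale the saddle point carries C2-H7 with a bond order of 0.84 at the transition state, C7-C2 with a bond order of 0.63 and C7-H7 with a bond order of 0.06. Beside them stands C2-O6 with a bond order of 2.11. C2-H7 stands at 94% of its change in bond order, and C7-H7 stands at 94% of its change in bond order. C7-C2 stands at 64% of its change in bond order. The three forming and breaking bonds have made 84% of their change in bond order on average. The blind forecast that the transition state would be central does not hold: the saddle point is late.

Which way does charge move between the partners? The gap from the HOMO of partner A to the LUMO of partner B at B3LYP-D3(BJ)/def2-SVP, 11.5 eV, is larger than the gap from the HOMO of partner B to the LUMO of partner A at B3LYP-D3(BJ)/def2-SVP, 5.4 eV. Partner A has taken up 0.10 e of charge at the transition state, and partner B has given up 0.10 e of charge at the transition state.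

How high is the pass? Barriers are counted from the separated molecules; unless something else is named they are given in electronic energy, in the gas phase, at ωB97M-V/def2-TZVP//B3LYP-D3(BJ)/def2-SVP. For this step the calculation gives a barrier in electronic energy above the separated molecules at ωB97M-V/def2-TZVP//B3LYP-D3(BJ)/def2-SVP in the gas phase that comes to 88.6 kcal/mol. The blind forecast of 78.0 kcal/mol for the barrier in electronic energy above the separated molecules at ωB97M-V/def2-TZVP//B3LYP-D3(BJ)/def2-SVP in the gas phase was 10.6 kcal/mol too low.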